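On seeing the two structures, the forecaster thought of an aldol-type addition of an enamine to an aldehyde. We write them on the board: `C[CH:7]=[O:6]` and `CC(C)[C:3](=[CH2:9])[NH2:5]`, giving `[H]/[N:5]=[C:3](/C(C)C)[CH2:9][CH:7](C)[OH:6]`. Let us read off what is drawn. C7 is the carbonyl carbon of the aldehyde and bears a methyl group; O6 is its oxygen. In the other reactant C9 is the terminal methylene carbon, doubly bonded to C3; C3 bears the isopropyl group and the amino nitrogen N5; H5 sits on N5. In the product C9 is bonded to C7, the former H5 sits on O6, and C3 and N5 share a double bond. So between the drawn pictures C7-C9 forms, O6-H5 forms and N5-H5 breaks. C9-C3 drops to a single bond, C3-N5 rises to a double bond, and C7-O6 drops to a single bond. The reacting atoms at the transition state make a ring of six atoms: C9, C3, N5, H5, O6, C7.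

Now the forecaster's reasoning, before we look at any number. The forecaster reasoned that the nitrogen lone pair pushes electron density onto C9. It reasoned that the isopropyl group on C3 adds some donation and should hinder the attack only slightly. The forecaster judged the aldehyde to be a moderate electrophile, since its methyl group should take away some reactivity. The forecaster argued that separated charges would find no stabilisation in this medium, so that the hydrogen transfer would have to accompany the making of the carbon-carbon bond. It reasoned that negative charge would gather on O6 and that N5 would become more acidic as the carbon-carbon bond grows. The forecaster therefore expected C7-C9 to be substantially formed at the transition state and expected N5-H5 to be only a little stretched there. For the barrier, the forecaster reasoned that attraction between the two partners in the cyclic arrangement would bring the apparent value down, and it expected a small number. Weighing the advanced carbon-carbon bond against the hydrogen that had moved little, the forecaster judged that the transition state would be central.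

The RGD1 data set reports no path followed from this saddle point at a DFT level; it assigned the saddle point to this reaction with a trained classifier. The saddle point and the energies are the set's: electronic energies at B3LYP-D3/TZVP in the gas phase, each side as the set optimised it, each molecule on its own. Ours, at B3LYP-D3(BJ)/def2-SVP on the set's geometries, are the bond orders (Wiberg, IAO basis) and the IAO charges.

We begin with the geometry of the ring. For the new carbon-carbon contact the optimised saddle point has C7-C9 measuring 2.03 Å at the transition state. On that distance, the forecast of 1.95 Å for C7-C9 was 0.08 Å too short, which counts as a hit. Next we go round to the hydrogen, which sits between nitrogen and oxygen. On the nitrogen side we find N5-H5 measuring 1.24 Å. The forecast of 1.10 Å for N5-H5 was 0.14 Å too short, which counts as a hit. On the oxygen side the same picture has O6-H5 measuring 1.28 Å.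

Lengths are one way of looking at this picture; bond orders are another. Among the three bonds that form or break we have C7-C9 with a bond order of 0.49, O6-H5 with a bond order of 0.39 and N5-H5 with a bond order of 0.48. The three bonds that only change their order come next around the ring: C9-C3 with a bond order of 1.39, C3-N5 with a bond order of 1.37 and C7-O6 with a bond order of 1.35.

How far has each bond come, as a share of its own change between reactant and product? For the carbon-carbon bond, C7-C9 stands at 51% of its change in bond order. For the two bonds to the hydrogen, O6-H5 stands at 45% of its change in bond order, and N5-H5 stands at 48% of its change in bond order. Setting those two side by side, N5-H5 and O6-H5 are about equally far along at the transition state. By these numbers, the hydrogen has moved further from N5 than the forecaster expected. Over the whole set, the three forming and breaking bonds have made 48% of their change in bond order on average at the transition state. That brings us to the look of the transition state: the blind forecast that the transition state would be central holds: this is a central transition state.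

The energies remain. Between the two sides the data set has a -13.2 kcal/mol reaction energy. For the way back it has a 35.9 kcal/mol reverse barrier above the product. In the forward direction we write on the board a barrier above the separate reactants that comes to 22.7 kcal/mol. Against that height, the blind forecast of 8.0 kcal/mol for the barrier was 14.7 kcal/mol too low.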